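What can be read off the drawing before any energy is known? The reaction `[CH:9]#[N+:3][CH2-:5].COC(=O)CC[C:1]#[CH:4]>>COC(=O)CC[C:1]1=[CH:4][CH2:5][N:3]=[CH:9]1` joins `C#[N+][CH2-]` to the terminal alkyne `C#CCCC(=O)OC`, and `[CH:9]#[N+:3][CH2-:5].CC(C)OC[C:1]#[CH:4]>>CC(C)OC[C:1]1=[CH:4][CH2:5][N:3]=[CH:9]1` does the same with `[CH:4]#[C:1]COC(C)C`. In both, C9-C1 and C5-C4 form, and the drawn product holds a five-membered ring. C4 carries only a hydrogen. C1 carries the chain, and the atom next to C1 is a methylene carbon in both members. The change starts at the atom beyond it: a second methylene leading to the ester group in the (methoxycarbonyl)methyl member, an ether oxygen bearing the isopropyl group in the isopropoxy member.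

What should so remote a change do? The ether oxygen would pull on the triple bond through one saturated carbon. The ester group should pull harder across two saturated carbons, and that extra bond should damp its pull. The forecaster concluded that these effects would roughly cancel and that the two barriers would come out about the same.

What follows is electronic energy at ωB97M-V/def2-TZVP on geometries from B3LYP-D3(BJ)/def2-SVP in the gas phase wherever nothing else is named, with each barrier counted from the separated molecules. The blind forecast that the two barriers would come out about the same does not hold: the barrier in electronic energy above the separated molecules at ωB97M-V/def2-TZVP//B3LYP-D3(BJ)/def2-SVP in the gas phase for the isopropoxy member, 6.9 kcal/mol, is lower than that for the (methoxycarbonyl)methyl member, 9.2 kcal/mol. On the size of the gap, the blind forecast of 0.5 kcal/mol for the gap between the two barriers in electronic energy above the separated molecules at ωB97M-V/def2-TZVP//B3LYP-D3(BJ)/def2-SVP in the gas phase came out 1.8 kcal/mol too small. From one member to the other, the barrier in electronic energy above the separated molecules at ωB97M-V/def2-TZVP//B3LYP-D3(BJ)/def2-SVP in the gas phase of the isopropoxy member lies 2.3 kcal/mol below that of the (methoxycarbonyl)methyl member.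

Where, then, might the transition states differ? The measures need fixing before anything is compared: by bond order is meant the Wiberg bond order in the IAO basis, by charge the IAO charge, at B3LYP-D3(BJ)/def2-SVP. C1 carries the chain. The bond to ask about next is C9-C1, and with it the charges on the reacting carbons. The two members are about the same in the C9-C1 distance, the charge on C9, the charge on C5, the charge on C1 and the charge on C4, all at the transition state.

And C5-C4, which closes on the bare end at C4? C5-C4 at the transition state of the (methoxycarbonyl)methyl member, 2.47 Å, is longer than that bond at the transition state of the isopropoxy member, 2.43 Å.

How evenly do the two new bonds come in? At the transition state of the (methoxycarbonyl)methyl member, C5-C4 and C9-C1 are about equally far along, with 2.45 Å for C9-C1 and 2.47 Å for C5-C4 at the transition state of the (methoxycarbonyl)methyl member. The isopropoxy member has 2.46 Å for C9-C1 and 2.43 Å for C5-C4 at the transition state of the isopropoxy member.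

How far along the path do these structures stand? The transition state is early in both members.

Where does the step end? The reaction energy in electronic energy between the separate, relaxed molecules of the two sides at ωB97M-V/def2-TZVP//B3LYP-D3(BJ)/def2-SVP in the gas phase for the isopropoxy member, -96.5 kcal/mol, is lower than that for the (methoxycarbonyl)methyl member, -94.8 kcal/mol.

One check remains. The barrier in electronic energy above the separated molecules at B3LYP-D3(BJ)/def2-SVP in the gas phase for the isopropoxy member, 4.7 kcal/mol, is lower than that for the (methoxycarbonyl)methyl member, 6.3 kcal/mol.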